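`CC(=O)OC1(OC(C)=O)C[C:5]([C:6](=[O:3])[O-:7])([N+:9](=[O:2])[O-:10])C1`

I start with the drawing. The reactant is a four-membered ring of carbon atoms, and it carries a negative charge overall. One ring carbon holds two acetoxy groups. C5 stands opposite that carbon, with a methylene group on either side. C5 has no hydrogen: its four bonds go to the two methylene carbons, to C6 and to N9. C6 is the carboxylate carbon, bonded to O3 and O7, and the negative charge of that group is drawn on O7. N9 is the nitrogen of the nitro group, bonded to O2 and O10. It carries a positive charge, and O10 carries a negative one.

Now I write the whole change out: `CC(=O)OC1(OC(C)=O)C[C:5]([C:6](=[O:3])[O-:7])([N+:9](=[O:2])[O-:10])C1>>CC(=O)OC1(OC(C)=O)C[C:5](=[N+:9]([O-:2])[O-:10])C1.[C:6](=[O:3])=[O:7]`. As drawn, from left to right, this step is a loss of carbon dioxide from a nitroacetate anion.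

I read the bonds off both sides. The drawing marks one bond that breaks: C6-C5. The piece that leaves holds C6, O3 and O7. In that piece, O7-C6 rises to a double bond. In the ring fragment, C5-N9 rises to a double bond and N9-O2 drops to a single bond. O2 now carries a negative charge, as O10 does, and N9 keeps its positive charge. The ring and both acetoxy groups stand the same on both sides.

I fix my terms for the walk along the path. The bond orders are of Wiberg's kind, in the IAO basis and the charges are IAO charges. Unless something else is named, an energy here is an electronic energy at B3LYP-D3(BJ)/ma-def2-SVP (with p functions on hydrogen) in a conductor-like polarizable continuum model of water and a barrier is counted from the minimum at the reactant end of the path; the geometries were optimised in that medium too.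

I watch C6-C5, the bond that breaks. In the calculation, once 7% of the stretch of the path in which the bonds change lies behind, the electronic energy at B3LYP-D3(BJ)/ma-def2-SVP (with p functions on hydrogen) in a conductor-like polarizable continuum model of water has come to 2.5 kcal/mol above the minimum at the reactant end of the path; C6-C5 measures 1.67 Å (bond order 0.78).

By which point has C6-C5 come midway through its change? C6-C5 has made half of its change by 47% of the stretch of the path in which the bonds change.

Where does the transition state lie? The transition state comes at 70% of that stretch.

There I return to C6-C5. Once 70% of the stretch of the path in which the bonds change lies behind, the electronic energy at B3LYP-D3(BJ)/ma-def2-SVP (with p functions on hydrogen) in a conductor-like polarizable continuum model of water has come to 15.1 kcal/mol above the minimum at the reactant end of the path; C6-C5 measures 2.31 Å (bond order 0.20).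

The point at 70% of that stretch is not the path's end: its energy stands 4.4 kcal/mol above the minimum at the product end of the path. The step has a reaction energy that comes to 10.7 kcal/mol in electronic energy between the minima at the two ends of the path at B3LYP-D3(BJ)/ma-def2-SVP (with p functions on hydrogen) in a conductor-like polarizable continuum model of water.

How high is the barrier? The calculation gives a barrier of 15.1 kcal/mol in electronic energy above the minimum at the reactant end of the path at B3LYP-D3(BJ)/ma-def2-SVP (with p functions on hydrogen) in a conductor-like polarizable continuum model of water. Right beside it stands a barrier of 19.1 kcal/mol in electronic energy above the minimum at the reactant end of the path at ωB97M-V/def2-TZVP//B3LYP-D3(BJ)/ma-def2-SVP (with p functions on hydrogen) in a conductor-like polarizable continuum model of water.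

How far has the bond change come at the transition state? Judged by how far the bond change has come at the transition state, 77% (under 40% early, over 60% late), the transition state is late; the per cent of the stretch says where it lies on the way, which is another measure.

Along the path the bonds change in one stage.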